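`[CH:6]#[N+:7][CH2-:5].C[C:9](C)=[CH:2]C=O>>C[C:9]1(C)[CH:6]=[N:7][CH2:5][C@@H:2]1C=O`

`[CH:6]#[N+:7][CH2-:5].COC(=O)[CH:2]=[C:9](C)C>>COC(=O)[C@@H:2]1[CH2:5][N:7]=[CH:6][C:9]1(C)C`

The pair shown is made of two reactions of a single class: from left to right as drawn, a 1,3-dipolar cycloaddition of a nitrile ylide to an alkene each time.

The single change between the two reactions is the group on C2: the formyl member carries a formyl group there, the methoxycarbonyl member a methoxycarbonyl group. On the left-hand side of each reaction stand two separate molecules. One is the nitrile ylide, the same in both members, a chain in which C6, bearing one hydrogen, is triply bonded to the positively charged N7, and N7 is singly bonded to the negatively charged methylene carbon C5. The other is the alkene, with a double bond between C2 and C9; C9 bears two methyl groups, and C2 bears one hydrogen and the changed group. On the right-hand side of each reaction stands one molecule with a five-membered ring and no formal charges. The ring runs C9, C6, N7, C5, C2 and back to C9. The right-hand side has two bonds that the left-hand side lacks: C6-C9 and C5-C2 form. C9-C2 drops to a single bond, and the carbon-nitrogen triple bond stands as a double bond on the right-hand side. The changed group sits directly on C2 on both sides, an atom whose bonds change, and on the right-hand side it stands outside the ring.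

A reaction energy is, for both members, the difference between the separate, relaxed molecules of the two sides, left-hand side subtracted from right-hand side; a difference of 1.0 kcal/mol or less is too close to call; above that, the lower reaction energy is the more negative or less positive one; the four numbers rest on the structures optimised at B3LYP-D3(BJ)/def2-SVP; only the level changes; the reaction energies stay electronic and in the gas phase.

For the reaction energy at B3LYP/def2-SVP the calculation returns -55.5 kcal/mol for the formyl member and -57.5 kcal/mol for the methoxycarbonyl member, so that the methoxycarbonyl member lies 2.0 kcal/mol lower.

Taken at B3LYP-D3(BJ)/def2-SVP, the reaction energy is -63.0 kcal/mol in the formyl member's case and -65.8 kcal/mol in the methoxycarbonyl member's: a difference of 2.8 kcal/mol, and the methoxycarbonyl member lies lower.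

Subtracting the formyl member's reaction energy from the methoxycarbonyl member's gives the energy of a formal exchange: the methoxycarbonyl member's reaction forwards, the formyl member's backwards.

The step from B3LYP/def2-SVP to B3LYP-D3(BJ)/def2-SVP changes the reaction energy of the formyl member by -7.5 kcal/mol and that of the methoxycarbonyl member by -8.3 kcal/mol; the difference between the two changes by 0.8 kcal/mol, from -2.0 kcal/mol to -2.8 kcal/mol.

The count for this class covers 149 pairs built from 176 reactions: this change of level shifts a reaction energy by 7.4 kcal/mol and the difference within a pair by 0.7 kcal/mol, median sizes; in eight pairs out of ten the difference changes by at most 1.1 kcal/mol; ranking is possible at B3LYP/def2-SVP for 91 pairs: at B3LYP-D3(BJ)/def2-SVP the ranking comes out the same in 84, opposite in 2, too close to call in 5; this pair is part of that count.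

If a further pair from the class is to be judged, carry the difference at B3LYP/def2-SVP over unchanged; eight times out of ten the difference at B3LYP-D3(BJ)/def2-SVP lies within 1.1 kcal/mol of that; of the 91 ranked pairs the ranking survives in 84; the 0.7 kcal/mol of a difference compares with 7.4 kcal/mol for a reaction energy on its own: at least double; what is measured is the change of level, not the error of either level.

The rule, applied to this pair, misses by 0.8 kcal/mol, within the 1.1 kcal/mol allowed; the ranking is the same both times: the methoxycarbonyl member lies lower at B3LYP/def2-SVP and at B3LYP-D3(BJ)/def2-SVP.

How often such an estimate holds was counted on some computed cases of the class; for further cases it may hold less often.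

On the same geometries the more reliable ωB97M-V/def2-TZVP gives reaction energies of -71.5 kcal/mol for the formyl member and -73.3 kcal/mol for the methoxycarbonyl member.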